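`C[C:6]1=[N+:7]([O-:4])CCC1.CC[C:5]#[C:8]C>>CC[C:5]1=[C:8](C)[O:4][N:7]2CCC[C@@:6]21C`

`C[C:6]1=[N+:7]([O-:4])CCC1.C[C:8]#[C:5]CO>>C[C@@:6]12CCC[N:7]1[O:4][C:8](C)=[C:5]2CO`

Taken from left to right as drawn, each of the two reactions is a 1,3-dipolar cycloaddition of a nitrone to an alkyne.

Both the ethyl member and the hydroxymethyl member start from the same nitrone, a five-membered ring with a double bond between C6 and N7 and with O4 on N7. N7 carries a positive formal charge, O4 a negative one. Its partner on the left-hand side is an alkyne with the triple bond C5-C8 and a methyl group on C8. The right-hand side of each reaction is one molecule made of two five-membered rings that share C6 and N7; the new ring runs C5, C8, O4, N7, C6. Two bonds form that the left-hand side lacks: C6-C5 and O4-C8. C6-N7 drops to a single bond, C5-C8 goes from a triple to a double bond, and the formal charges on N7 and O4 are gone. The one group that is changed sits on C5: an ethyl group in the ethyl member, a hydroxymethyl group in the hydroxymethyl member. On the left-hand side it stands on C5, an atom whose bonds change, next to C8. On the right-hand side it stands on the same atom, now next to C8 and C6. The hydroxyl oxygen is bonded to the carbon attached to C5; the ethyl member has a methyl carbon in that place.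

Neither kind of energy has structures of its own: structures and harmonic frequencies are those of B3LYP-D3(BJ)/def2-SVP; the level B3LYP-D3(BJ)/def2-SVP and the gas phase are common to the four reaction energies; which member has the lower, that is the more negative, reaction energy is said only for differences above 1.0 kcal/mol; right-hand side less left-hand side, taken between the separate, relaxed molecules of the two sides: that is either member's reaction energy; in the free energies the temperature is 298.15 K and each molecule is an ideal gas at 1 atm; both reactions join two molecules into one; the entropy lost with the free motion of two molecules enters only the free energy, with a plus sign.

In electronic energy, -43.8 kcal/mol is computed as the reaction energy of the ethyl member, -48.5 kcal/mol as that of the hydroxymethyl member; the difference comes to 4.7 kcal/mol, and the lower value belongs to the hydroxymethyl member.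

In free energy the ethyl member shows a reaction energy of -23.6 kcal/mol, the hydroxymethyl member one of -29.0 kcal/mol, so that the hydroxymethyl member lies 5.4 kcal/mol lower.

The difference, the hydroxymethyl member's reaction energy less the ethyl member's, is itself a reaction energy: that of a formal exchange, the hydroxymethyl member's reaction run forwards and the ethyl member's run backwards.

The shifts from electronic energy to free energy are +20.2 kcal/mol (the ethyl member) and +19.5 kcal/mol (the hydroxymethyl member); with its sign, the difference is -4.7 kcal/mol before and -5.4 kcal/mol after the change, 0.7 kcal/mol apart.

Within the class (480 counted pairs from 459 reactions), this change of the kind of energy shifts a reaction energy by 16.8 kcal/mol and the difference within a pair by 0.5 kcal/mol, median sizes; in eight pairs out of ten the difference changes by at most 1.1 kcal/mol; of 313 pairs with a lower member in electronic energy, that member is still the lower in free energy in 283, the other one in none, and the call is too close in 30; this pair was itself counted for the class.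

In the case of one more pair from this class, estimate the difference in free energy by the one in electronic energy; eight times out of ten the two lie within 1.1 kcal/mol; the ranking is kept in 283 of 313 ranked pairs; single reaction energies are shifted at least twice as much, 16.8 kcal/mol against 0.5 kcal/mol in the median; agreement between the two settings is counted; the accuracy of the harmonic treatment is a separate matter.

Held against that rule, this pair's difference changes by 0.7 kcal/mol, within the rule's 1.1 kcal/mol; and the hydroxymethyl member keeps the lower reaction energy from electronic energy to free energy.

How often such an estimate holds was counted on some computed cases of the class; for further cases it may hold less often.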